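`O=C(c1cccc([C:1]#[N+:7][S-:5])c1)C(F)(F)F.[CH2:9]=[CH2:2]>>O=C(c1cccc([C:1]2=[N:7][S:5][CH2:2][CH2:9]2)c1)C(F)(F)F`

`Cc1cccc([C:1]#[N+:7][S-:5])c1.[CH2:9]=[CH2:2]>>Cc1cccc([C:1]2=[N:7][S:5][CH2:2][CH2:9]2)c1`

The two reactions drawn here belong to one class: read from left to right, each is a 1,3-dipolar cycloaddition of a nitrile sulfide to an alkene.

The single change between the two structures is the group on the benzene ring: a trifluoroacetyl group in the trifluoroacetyl member, a methyl group in the methyl member. In the trifluoroacetyl group, a carbonyl carbon is attached to the ring and bears a trifluoromethyl group. In both members the group stands meta to the ring carbon that carries C1. It is bonded to no reacting atom and to no neighbour of one: two ring carbons lie between the carbon that bears it and C1. The rest of the drawing is common to both reactions. Each benzene ring carries a nitrile sulfide unit through C1, which is triply bonded to N7. N7 has a formal positive charge and is bonded to S5, which has a formal negative charge. The partner in each reaction is unsubstituted ethene, with C9 doubly bonded to C2. Two bonds form: C1-C9 and S5-C2. No bond breaks as drawn; C9-C2 drops to a single bond, and C1-N7 is drawn as a double bond in the product. Each product is an uncharged molecule with a five-membered ring of one sulfur, one nitrogen and three carbons. Two of those carbons are methylene groups, and the third, doubly bonded to nitrogen, carries the substituted benzene ring.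

The numbers compared are electronic energies in the gas phase; one set of geometries, from B3LYP-D3(BJ)/def2-SVP, serves both levels; either member's barrier starts from the separated molecules; no lower barrier is named where the two lie within 1.0 kcal/mol. At B3LYP-D3(BJ)/def2-SVP one finds a barrier of 2.6 kcal/mol for the trifluoroacetyl member and of 4.0 kcal/mol for the methyl member, a gap of 1.4 kcal/mol with the trifluoroacetyl member as the lower. At B3LYP-D3(BJ)/def2-TZVP the barrier is 4.8 kcal/mol for the trifluoroacetyl member and 6.1 kcal/mol for the methyl member: the trifluoroacetyl member has the lower one, by 1.3 kcal/mol. From B3LYP-D3(BJ)/def2-SVP to B3LYP-D3(BJ)/def2-TZVP the trifluoroacetyl member's barrier moves by +2.2 kcal/mol and the methyl member's by +2.1 kcal/mol; taken as the methyl member's barrier less the trifluoroacetyl member's, the gap is +1.4 kcal/mol at B3LYP-D3(BJ)/def2-SVP and +1.3 kcal/mol at B3LYP-D3(BJ)/def2-TZVP, a move of 0.1 kcal/mol. Among 522 counted pairs that 364 reactions of the class form, a single barrier moves by a median of 2.7 kcal/mol, the gap of a pair by a median of 0.4 kcal/mol, signs left aside; eight of ten gaps keep within 0.8 kcal/mol; counted over the 284 pairs whose gap is called at B3LYP-D3(BJ)/def2-SVP: the same order at B3LYP-D3(BJ)/def2-TZVP in 254, the other order in none, too close to call in 30; this pair is one of those counted. When a further pair of the class is taken up, the gap at B3LYP-D3(BJ)/def2-TZVP is estimated as the gap at B3LYP-D3(BJ)/def2-SVP, plus or minus 0.8 kcal/mol in eight cases of ten; a barrier by itself moves by 2.7 kcal/mol in the median, at least twice as far as a gap (0.4 kcal/mol); these numbers are on the change of level alone, not on how true either level is. For this pair the gap's move is 0.1 kcal/mol: within the 0.8 kcal/mol of eight in ten; the pair's order holds: the trifluoroacetyl member has the lower barrier at B3LYP-D3(BJ)/def2-SVP and at B3LYP-D3(BJ)/def2-TZVP.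

How often such an estimate holds was counted on some computed cases of the class; for further cases it may hold less often.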